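`CC(C)C[C:2]1=[C:3](Cl)[C:4](=[O:7])[C:8](=[O:9])[O:10]1>>CC(C)C[C:2]([C:3](Cl)=[C:4]=[O:7])=[O:10].[C-:8]#[O+:9]`

`Fc1ccc([C:2]2=[C:3](Cl)[C:4](=[O:7])[C:8](=[O:9])[O:10]2)cc1>>[O+:9]#[C-:8].Fc1ccc([C:2](=[O:10])[C:3](Cl)=[C:4]=[O:7])cc1`

As drawn, from left to right, either reaction is a loss of carbon monoxide from a furan-2,3-dione to an alpha-oxoketene.

The isobutyl member and the 4-fluorophenyl member share one core: a five-membered ring of one oxygen and four carbons, with two adjacent carbonyl groups and a carbon that bears chlorine. Going round the ring, O10 is bonded to C8, which carries the carbonyl oxygen O9; C8 is bonded to C4, which carries the carbonyl oxygen O7; C4 is bonded to C3, which bears the chlorine; C3 is double-bonded to C2; and C2 is bonded back to O10. In both reactions two bonds break, O10-C8 and C8-C4, and no new bond appears in the drawing. C8 departs with O9 as carbon monoxide, and the ring is open. C3-C2 drops to a single bond, while O10-C2 and C4-C3 each rise to a double bond and C8-O9 rises to a triple bond. The organic product holds a ketone carbonyl at C2, with O10 as its oxygen, and a ketene unit running from C3 through C4 to O7, with the chlorine still on C3. The one group that differs stands on C2: an isobutyl group, bonded through its methylene carbon, in the isobutyl member, and a 4-fluorophenyl group, bonded through the ring carbon para to the fluorine, in the 4-fluorophenyl member. Neither broken bond ends on C2, and its neighbour O10 is an atom that loses a bond. Each member gives carbon monoxide and an open-chain ketene that carries its own group on the ketone carbon.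

For either member a barrier is the height above the reactant at its lowest located minimum; the kind of energy and the level stay the same throughout: electronic energy, at B3LYP-D3(BJ)/def2-SVP; both media are asked on one set of geometries, optimised in the gas phase; which barrier is the lower is said only for gaps over 1.0 kcal/mol. In the gas phase one finds a barrier of 31.3 kcal/mol for the isobutyl member and of 35.4 kcal/mol for the 4-fluorophenyl member; between the two lies a gap of 4.1 kcal/mol, the isobutyl member being the lower. The isobutyl member comes to a barrier of 34.9 kcal/mol in a conductor-like polarizable continuum model of acetonitrile, the 4-fluorophenyl member to one of 38.4 kcal/mol: the isobutyl member has the lower one, by 3.5 kcal/mol. The barriers move by +3.6 kcal/mol for the isobutyl member and by +3.0 kcal/mol for the 4-fluorophenyl member between the gas phase and the conductor-like model of acetonitrile; with its sign, as the 4-fluorophenyl member's barrier less the isobutyl member's, the gap reads +4.1 kcal/mol and then +3.5 kcal/mol: a move of 0.6 kcal/mol. For the 345 pairs counted in this class, which 238 reactions make up, the same change of medium moves a barrier by 3.0 kcal/mol in the median and a pair's gap by 0.4 kcal/mol, sizes without sign; eight of ten gaps move by 0.9 kcal/mol or less; of the 196 pairs whose gap is called in the gas phase, the order is kept in the conductor-like model of acetonitrile by 183, turned round by none and too close to call for 13; this pair is one of those counted. When a further pair of the class is taken up, what the gap is in the gas phase serves as the estimate in the conductor-like model of acetonitrile, and 0.9 kcal/mol is what eight of ten keep within; against a gap's 0.4 kcal/mol, a barrier's own median move is 3.0 kcal/mol: twice as much or more; what is counted is how the change of medium carries through a pair, not the error of the continuum model. Here the gap moves by 0.6 kcal/mol and so lies within the 0.9 kcal/mol that eight of ten keep; and the order stands: the lower barrier is the isobutyl member's in the gas phase and in the conductor-like model of acetonitrile.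

How often such an estimate holds was counted on some computed cases of the class; for further cases it may hold less often.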